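The forecaster reasoned from the drawing alone that the two carbon-sulfur bonds of the ring should break in concert, releasing sulfur dioxide and unmasking a diene. The drawn reactant is `C[C:8]1=[C:9](c2ccncc2)[CH2:5][S:7](=O)(=O)[CH2:1]1`. S7 carries its two oxygens and is joined to the methylene carbons C1 and C5, while C8 bears the methyl group and C9 bears the pyridyl ring. The products are `[CH2:1]=[C:8](C)[C:9](=[CH2:5])c1ccncc1` and `O=[S:7]=O`. C5-S7 and C1-S7 break, C5-C9 and C8-C1 rise to double bonds, and C9-C8 drops to a single bond.

The forecaster reasoned that the gain from releasing a small stable gas should temper the barrier of this allowed thermal process. It expected the two bonds to stretch roughly equally. The pyridyl group on C9, it supposed, should stabilise developing allylic character at its end (probably a mistake, since C9 is the middle carbon of that allyl unit, where conjugation helps little), so C5-S7 should be somewhat longer than C1-S7. The forecaster pictured the ring deformation as advanced and the diene as partly formed, and it concluded that the transition state should be central.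

What has to be known to test all this? Three things: how high the climb is, how far each bond has stretched at the top, and how much of the bonding has changed there.

Take the climb, whose terms must be fixed at once: unless something else is named, an energy here is an enthalpy at ωB97M-V/def2-TZVP on geometries from B3LYP-D3(BJ)/def2-SVP in the gas phase, and a barrier is counted from the minimum at the reactant end of the path. The calculation arrives at a barrier in enthalpy above the minimum at the reactant end of the path at ωB97M-V/def2-TZVP//B3LYP-D3(BJ)/def2-SVP in the gas phase that comes to 33.2 kcal/mol. The blind forecast of 33.0 kcal/mol for the barrier in enthalpy above the minimum at the reactant end of the path at ωB97M-V/def2-TZVP//B3LYP-D3(BJ)/def2-SVP in the gas phase was 0.2 kcal/mol too low, which counts as a hit. And what does the whole step cost? Here the answer is a 14.4 kcal/mol reaction energy in enthalpy between the minima at the two ends of the path at ωB97M-V/def2-TZVP//B3LYP-D3(BJ)/def2-SVP in the gas phase.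

Does a single saddle point carry both bonds? The transition state has a single imaginary frequency of 307i cm-1, and along the path the bonds change in one stage. What share of that motion belongs to each bond? C5-S7 makes up 50% of the stretching of the two breaking bonds in the imaginary mode, and C1-S7 makes up 50% of the stretching of the two breaking bonds in the imaginary mode.

Now the distances, which need a starting point. The optimised reactant end has a C5-S7 distance of 1.83 Å at the reactant end of the path and a C1-S7 distance of 1.83 Å. At the top of the climb stands a C5-S7 distance of 2.40 Å at the transition state. The forecast of 2.55 Å for C5-S7 was 0.15 Å too long, which counts as a hit. The second breaking bond comes in with a C1-S7 distance of 2.19 Å. The forecast of 2.45 Å for C1-S7 was 0.26 Å too long. Set side by side, C5-S7 at the transition state, 2.40 Å, is longer than C1-S7, 2.19 Å.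

Distances alone leave open how much bonding remains. To say how far a bond has come, a scale has to be agreed: the charges are IAO charges and the bond orders are of Wiberg's kind, in the IAO basis, at B3LYP-D3(BJ)/def2-SVP. The two bonds to sulfur show a bond order of 0.30 for C5-S7 at the transition state and a bond order of 0.42 for C1-S7. The carbon chain shows a bond order of 1.40 for C5-C9, a bond order of 1.32 for C8-C1 and a bond order of 1.41 for C9-C8.

What happens to the charges on the atoms involved? The path connects S7 with a charge of 1.92 e at the reactant end of the path with S7 with a charge of 1.52 e at the transition state. For one methylene end it connects C5 with a charge of -0.44 e at the reactant end of the path with C5 with a charge of -0.30 e at the transition state. For the other it connects C1 with a charge of -0.45 e at the reactant end of the path with C1 with a charge of -0.35 e at the transition state.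

One question remains: where on the way from ring to fragments does the top of the climb stand? Bond by bond, C5-S7 has made 60% of its change in bond order, and C1-S7 has made 48% of its change in bond order. As a single figure, the two breaking bonds have made 54% of their change in bond order on average. The blind forecast that the transition state would be central holds: the transition state is central.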